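`C/[N:4]=[C:9](\C)[O:3][c:1]1ccccc1-c1ccoc1`

C1 is a carbon of a benzene ring and carries O3, and the neighbouring ring carbon carries a furan ring. O3 is bonded to C9. C9 carries a methyl group and a double bond to N4, and N4 carries a methyl group of its own. The step as drawn is `C/[N:4]=[C:9](\C)[O:3][c:1]1ccccc1-c1ccoc1>>C[N:4]([C:9](C)=[O:3])[c:1]1ccccc1-c1ccoc1`. The step drawn here, read from left to right, is a Chapman rearrangement. C1-N4 forms and C1-O3 breaks. O3-C9 rises to a double bond and C9-N4 drops to a single bond.

What should these structures do? The forecaster pictured N4 attacking C1 while O3 would stay bonded to that carbon. The forecaster reasoned that the ring carrying C1 would be unactivated toward such an attack. It reasoned that negative charge at C1 would find poor stabilisation. The forecaster thought the methyl group on N4 would make that nitrogen a somewhat better nucleophile. The forecaster judged that forming the amide would lower the barrier only modestly. It expected C1-N4 to form ahead of the breaking of C1-O3. The forecaster reasoned that no distinct intermediate would appear. It expected one stage of overlapping bond changes with a central transition state.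

For the numbers that come next, unless something else is named, an energy here is an electronic energy at B3LYP-D3(BJ)/def2-SVP in the gas phase, and a barrier is counted from the minimum at the reactant end of the path. Likewise, bond orders are Wiberg bond orders in the IAO basis and charges are IAO charges. Where do C1-N4 and C1-O3 stand on the way up? 4% into the stretch of the path in which the bonds change, the electronic energy at B3LYP-D3(BJ)/def2-SVP in the gas phase stands at 20.7 kcal/mol above the minimum at the reactant end of the path; C1-N4 is 2.19 Å long (bond order 0.08), C1-O3 is 1.44 Å long (0.92).

How high is the top of the path? The calculation finds a 40.0 kcal/mol barrier in electronic energy above the minimum at the reactant end of the path at B3LYP-D3(BJ)/def2-SVP in the gas phase. Beside it stands a 40.5 kcal/mol barrier in electronic energy above the minimum at the reactant end of the path at ωB97M-V/def2-TZVP//B3LYP-D3(BJ)/def2-SVP in the gas phase. The blind forecast of 41.0 kcal/mol for the barrier in electronic energy above the minimum at the reactant end of the path at B3LYP-D3(BJ)/def2-SVP in the gas phase was 1.0 kcal/mol too high, which counts as a hit.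

Where on the path does the transition state lie? The transition state comes at 47% of the stretch of the path in which the bonds change. The blind forecast that the transition state would be central holds: judged by how far the bond changes have come, the transition state is central. As for the shape of the path, the forecast that the path would run in one stage holds: the path runs in one stage.

Do C1-N4 and C1-O3 change together or one after the other? C1-N4 is half changed at 46% of the stretch of the path in which the bonds change, and C1-O3 is half changed at 54% of that stretch. On the sequence of the two bonds, the blind forecast that C1-N4 would change before C1-O3 along the path has the numbers leaning in its favour: they put C1-N4 ahead, though not by enough on every measure for a firm call.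

Where do C1-N4 and C1-O3 stand on the far side of the barrier? 95% into the stretch of the path in which the bonds change, the electronic energy at B3LYP-D3(BJ)/def2-SVP in the gas phase stands at 8.4 kcal/mol above the minimum at the reactant end of the path; C1-N4 is 1.51 Å long (bond order 0.92), C1-O3 is 2.15 Å long (0.07). At 95% of that stretch the path is not yet at its end: the energy there lies 26.3 kcal/mol above the minimum at the product end of the path. The calculation gives a -17.9 kcal/mol reaction energy in electronic energy between the minima at the two ends of the path at B3LYP-D3(BJ)/def2-SVP in the gas phase.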